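Let us read the two reactants as they stand on the board. In `[H]/N=[C:5](\N)[CH:3]=O` the carbon C5 carries an imine nitrogen and an amino group, and it is bonded directly to the aldehyde carbon C3. In `C[CH:4]=[CH2:2]` the internal alkene carbon C4 carries a methyl group, and C2 is the terminal methylene end. The product is `[H]/N=[C:5](\N)[C@@H:4](C)[CH2:2][CH:3]=O`. Setting the pictures side by side, we see that C4-C5 forms, that C2-C3 forms, and that C5-C3 breaks. The bond C4-C2 drops to a single bond. The alkene carbons thus sit between C5 and C3 in the product, and the reacting atoms make a ring of four at the saddle point.

What would one say from the structures alone? The forecaster reasoned that a four-centre exchange of a sigma and a pi bond for two sigma bonds has no favourable orbital match, so the barrier should be high. It reasoned that the amidine nitrogens and the aldehyde carbonyl could take up developing charge and would help only a little. The forecaster thought that trading a pi bond for a sigma bond should release some energy, and that this would trim the barrier only slightly. It expected C5-C3 to be well stretched and mostly broken at the saddle point, while it expected C2-C3 to be still long and only starting to form. The breaking bond was therefore expected to be further along than the forming one.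

The RGD1 data set gives the saddle point and the energies: electronic energies at B3LYP-D3/TZVP in the gas phase, each side as the set optimised it, each molecule on its own. Ours, on the set's geometries, are the bond orders (Wiberg, IAO basis) and the IAO charges, at B3LYP-D3(BJ)/def2-SVP. The set assigned the saddle point to this reaction with a trained classifier, and it reports no path followed from it at a DFT level.

Now we look at the four-membered ring itself. The optimised saddle point has lengths of 2.29 Å for C4-C5 and 1.63 Å for C2-C3 and 1.86 Å for C5-C3 at the transition state. On the new bond at the aldehyde carbon: the forecast of 2.15 Å for C2-C3 came out 0.52 Å too long. For the bond that breaks, the forecast of 2.10 Å for C5-C3 came out 0.24 Å too long. How far has each bond come? In bond order we find a C2-C3 bond order of 0.76 and a C5-C3 bond order of 0.54. The forecast that C5-C3 would be further along than C2-C3 at the transition state does not hold: C2-C3 is further along than C5-C3 at the transition state; by the shares of their change, 76% for C2-C3 and 44% for C5-C3. The other new bond is our next question: C4-C5 stands at 24% of its change in bond order, and C2-C3 is further along than C4-C5 at the transition state. The alkene bond shows a C4-C2 bond order of 1.16 at the transition state. Averaging over the ring, the three forming and breaking bonds have made 48% of their change in bond order on average, and this is a central transition state.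

How high does this saddle point stand? The calculation gives a 54.7 kcal/mol barrier above the separate reactants. As to that height, the blind forecast of 55.0 kcal/mol for the barrier came out 0.3 kcal/mol too high, which counts as a hit. Comparing the two sides, we have a reaction energy that comes to -23.4 kcal/mol. For the way back, the same energies leave a reverse barrier of 78.1 kcal/mol above the product.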